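The bonds to be made and broken can be read from the reaction as drawn: `C[C:3](=O)[O:9]/[CH:4]=[CH:2]\[C:7](c1ccncc1)=[O:1]>>C[C:3](=O)[O:1]/[C:7](c1ccncc1)=[CH:2]\[CH:4]=[O:9]`. O1-C3 is the new bond, and O9-C3 breaks. C3 is the carbonyl carbon of the acetyl group, which sits on O9 on the left and on O1 on the right. The remaining changes lie in the chain that links the two oxygens. C7-C2 rises to a double bond, and C4-O9 rises to a double bond. O1-C7 drops to a single bond, and C2-C4 drops to a single bond. C7 carries the pyridine ring on both sides, and C4 appears on the right as an aldehyde carbon with O9 as its carbonyl oxygen. The step drawn here, read from left to right, is a 1,5-shift of an acyl group between the two oxygens of an enol ester of a 1,3-dicarbonyl compound.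

The saddle point and the minima on both sides were optimised at B3LYP-D3(BJ)/def2-SVP, and every other level here is a single point on those geometries. Three questions are open. How high is the barrier at the geometry's own level? What do the other two levels give for it? How large is each shift, and in which direction?

Unless something else is named, an energy here is an electronic energy at B3LYP-D3(BJ)/def2-SVP in the gas phase, and a barrier is counted from the reactant at its lowest located minimum. For this acyl shift, the calculation finds a 13.5 kcal/mol barrier in electronic energy above the reactant at its lowest located minimum at B3LYP-D3(BJ)/def2-SVP in the gas phase. The single points on the same geometries begin with a 14.4 kcal/mol barrier in electronic energy above the reactant at its lowest located minimum at PBE0-D3(BJ)/def2-SVP//B3LYP-D3(BJ)/def2-SVP in the gas phase. Changing the basis set as well brings a 14.9 kcal/mol barrier in electronic energy above the reactant at its lowest located minimum at PBE0-D3(BJ)/def2-TZVP//B3LYP-D3(BJ)/def2-SVP in the gas phase.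

What separates the two ends of the step at these levels? The computed value for the two relaxed structures is a reaction energy in electronic energy between the separate, relaxed molecules of the two sides at B3LYP-D3(BJ)/def2-SVP in the gas phase that comes to 1.2 kcal/mol. Next in the same order of levels comes a reaction energy in electronic energy between the separate, relaxed molecules of the two sides at PBE0-D3(BJ)/def2-SVP//B3LYP-D3(BJ)/def2-SVP in the gas phase that comes to 2.0 kcal/mol. The third entry is a reaction energy in electronic energy between the separate, relaxed molecules of the two sides at PBE0-D3(BJ)/def2-TZVP//B3LYP-D3(BJ)/def2-SVP in the gas phase that comes to 2.7 kcal/mol.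

That leaves the shifts against the geometry's own level, taken in the same order as the barriers. Going from B3LYP-D3(BJ)/def2-SVP to PBE0-D3(BJ)/def2-SVP//B3LYP-D3(BJ)/def2-SVP, in electronic energy in the gas phase, moves the barrier, counted from the reactant at its lowest located minimum, by 0.9 kcal/mol, which counts as about the same. For the third level of the series, going from B3LYP-D3(BJ)/def2-SVP to PBE0-D3(BJ)/def2-TZVP//B3LYP-D3(BJ)/def2-SVP, in electronic energy in the gas phase, raises the barrier, counted from the reactant at its lowest located minimum, by 1.4 kcal/mol.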